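We put on the board what the forecaster saw: `C[CH:5]=[CH2:4].[H]/N=[C:1](\N)[N:2](C)C>>[H]/N=[C:1](\N)[CH2:4][CH:5](C)[N:2](C)C`. Partner A is `[H]/N=[C:1](\N)[N:2](C)C`, which bears C1 and N2, and partner B is `[CH2:4]=[CH:5]C`, which bears C4 and C5. The forecaster thought of a sigma bond and a pi bond trading partners through a single ring of four atoms.

Let us read the drawing slowly. C1 carries three nitrogens: N2 with its two methyl groups, an amino nitrogen and an imino nitrogen. In partner B, C4 is the methylene end and C5 bears the methyl group. On the product side, C1 is bonded to C4 and N2 to C5. So C1-C4 and N2-C5 form, N2-C1 breaks, and C5-C4 drops to a single bond.

Now we follow the forecaster toward an energy. The forecaster judged such an exchange between closed-shell partners to be intrinsically costly. It reasoned that a four-centre array would overlap poorly. It also reasoned that the lone pair on N2 would strengthen N2-C1 by delocalisation into the carbon-nitrogen double bond.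

Next we follow it toward the lengths. The forecaster reasoned that C1 would be the electrophilic site and C4 the nucleophilic end of partner B. The methyl group on C5 should stabilise positive character at that carbon. The forecaster expected C1-C4 to be considerably advanced at the saddle point. N2 should stay largely bound to C1 and only begin to reach C5, which would leave N2-C5 the longer contact. The forecaster reasoned that both forming bonds would still be beyond their final lengths. It concluded that the transition state would sit in the middle of the path.

Now we turn to the calculation, and we take the geometry first. The optimised saddle point has a C1-C4 distance of 2.14 Å at the transition state. The forecast of 2.15 Å for C1-C4 is 0.01 Å longer than the calculated value and counts as a hit.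

The second forming contact comes next, and the same structure has an N2-C5 distance of 1.82 Å. The forecast of 2.30 Å for N2-C5 is 0.48 Å longer than the calculated value.

For the breaking bond we write down an N2-C1 distance of 1.39 Å at the reactant end of the path and an N2-C1 distance of 1.57 Å at the transition state. On the forming side, the computed path ends with a C1-C4 distance of 1.51 Å at the product end of the path and an N2-C5 distance of 1.46 Å.

How high is the climb? The level is B3LYP-D3(BJ)/def2-SVP in the gas phase and the energies are given in electronic energy, unless something else is named; a barrier is counted from the complex of the two partners. With a triple-zeta basis on the same geometries, we get a barrier in electronic energy above the complex of the two partners at ωB97M-V/def2-TZVP//B3LYP-D3(BJ)/def2-SVP in the gas phase that comes to 64.9 kcal/mol. Beside it we write a barrier in electronic energy above the complex of the two partners at M06-2X/def2-TZVP//B3LYP-D3(BJ)/def2-SVP in the gas phase that comes to 64.8 kcal/mol. Our reference figure is a barrier in electronic energy above the complex of the two partners at B3LYP-D3(BJ)/def2-SVP in the gas phase that comes to 63.5 kcal/mol. The blind forecast of 50.0 kcal/mol for the barrier in electronic energy above the complex of the two partners at B3LYP-D3(BJ)/def2-SVP in the gas phase lies 13.5 kcal/mol under the calculated value.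

The step as a whole comes with a reaction energy of -9.9 kcal/mol in electronic energy between the minima at the two ends of the path at B3LYP-D3(BJ)/def2-SVP in the gas phase. What does each molecule pay to reach the saddle point? Here the electronic distortion energy of partner B at B3LYP-D3(BJ)/def2-SVP in the gas phase, 19.1 kcal/mol, is smaller than that of partner A, 30.4 kcal/mol. On the orbital side of the board, the gap from the HOMO of partner B to the LUMO of partner A at B3LYP-D3(BJ)/def2-SVP, 8.1 eV, is larger than the gap from the HOMO of partner A to the LUMO of partner B at B3LYP-D3(BJ)/def2-SVP, 6.2 eV.

Last, how far has each bond come? Bond orders are Wiberg bond orders in the IAO basis and charges are IAO charges. The saddle point carries a bond order of 0.35 for C1-C4 at the transition state, a bond order of 0.57 for N2-C5 and a bond order of 0.80 for N2-C1. The old double bond of partner B stands at a bond order of 1.24 for C5-C4. C1-C4 has covered 36% of the way to its product bond order; N2-C5 has covered 56% of the way to its product bond order; N2-C1 has covered 29% of the way to its product bond order. The path has a single stage, and along the path N2-C5 changes before N2-C1. The three forming and breaking bonds have made 40% of their change in bond order on average at the transition state. As for where the saddle point sits on the path, the blind forecast that the transition state would be central holds: the transition state is central.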